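`CC[C:5]#[N+:6][CH2-:7].N#CC[CH:1]=[CH2:8]>>CC[C:5]1=[N:6][CH2:7][CH2:8][C@@H:1]1CC#N`

`[CH:5]#[N+:6][CH2-:7].N#CC[CH:1]=[CH2:8]>>N#CC[C@H:1]1[CH:5]=[N:6][CH2:7][CH2:8]1`

The two reactions shown share their class: either one, taken from left to right as drawn, is a 1,3-dipolar cycloaddition of a nitrile ylide to an alkene.

The ethyl member carries an ethyl group on C5 where the hydrogen member carries a hydrogen atom. On the left-hand side of each reaction stand two molecules. One is the nitrile ylide, a chain of C5, N6 and C7 with a triple bond from C5 to N6, a positive formal charge on N6 and a negative one on the methylene carbon C7. The other, common to both members, is an alkene with a double bond from C1 to the terminal carbon C8 and a cyanomethyl group on C1. On the right-hand side stands one molecule, with a five-membered ring of C1, C5, N6, C7 and C8. Two bonds form in each reaction, C5-C1 and C7-C8. The C1-C8 double bond drops to a single bond. The carbon-nitrogen triple bond of the ylide appears as a double bond in the ring, and the formal charges are gone. The changed group sits directly on C5, an atom whose bonds change: on the left-hand side C5 ends the ylide chain, bound to N6 and that group; on the right-hand side C5 is a ring atom, bound to C1 and N6 and still holding the group.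

One definition serves both members: right-hand side less left-hand side, taken between the separate, relaxed molecules of the two sides; the same structures, optimised at B3LYP-D3(BJ)/def2-SVP, are used for both kinds of energy, and the harmonic frequencies come from that level; what is compared throughout is the reaction energy at B3LYP-D3(BJ)/def2-SVP in the gas phase; two reaction energies within 1.0 kcal/mol of each other are too close to call; otherwise the more negative one is named as the lower; the conditions behind a free energy are an ideal gas at 1 atm for each molecule, and 298.15 K; where two molecules become one, the free motion of two is traded for vibration in one, and the entropy so lost puts the reaction energy in free energy above the electronic one. In electronic energy, -72.5 kcal/mol is computed as the reaction energy of the ethyl member, -70.5 kcal/mol as that of the hydrogen member, so that the ethyl member lies 2.0 kcal/mol lower. The reaction energies in free energy are -53.0 kcal/mol (the ethyl member) and -51.6 kcal/mol (the hydrogen member); the ethyl member's reaction energy is the lower of the two, by 1.4 kcal/mol. Subtracting the ethyl member's reaction energy from the hydrogen member's gives the energy of a formal exchange: the hydrogen member's reaction forwards, the ethyl member's backwards. From electronic energy to free energy, +19.5 kcal/mol is the shift of the ethyl member's reaction energy and +18.9 kcal/mol that of the hydrogen member's; that takes the difference from +2.0 kcal/mol to +1.4 kcal/mol: a change of 0.6 kcal/mol. In this class, where 328 pairs of 315 reactions are counted, this change of the kind of energy shifts a reaction energy by 19.5 kcal/mol and the difference within a pair by 0.5 kcal/mol, median sizes; in eight pairs out of ten the difference changes by at most 0.9 kcal/mol; ranking is possible in electronic energy for 225 pairs: in free energy the ranking comes out the same in 198, opposite in none, too close to call in 27; this pair was itself counted for the class. Looking ahead to the next pair of this class, the difference in electronic energy is kept as the estimate in free energy, with 0.9 kcal/mol either way covering eight cases out of ten; in 198 of the 225 ranked pairs the lower member stays the same; one reaction energy alone shifts by 19.5 kcal/mol in the median, at least double the 0.5 kcal/mol of a difference; the counts compare one setting with the other and give no verdict on the harmonic treatment. For this pair the rule is off by 0.6 kcal/mol, a miss within the 0.9 kcal/mol that covers eight pairs in ten; the ranking is the same both times: the ethyl member lies lower in electronic energy and in free energy.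

How often such an estimate holds was counted on some computed cases of the class; for further cases it may hold less often.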